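Let us put the step on the board: `N(CCCCc1ccccc1)C(n1c(oc2CC[N:2](C)Cc12)=O)=O.C([CH2:7][Br:8])=C>>C=C[CH2:7][N@@+:2]1(C)CCc2oc(=O)n(C(=O)NCCCCc3ccccc3)c2C1.[Br-:8]`. On the left, N2 carries a methyl group and two ring methylenes. Its six-membered ring is fused to a five-membered ring that holds a ring oxygen, a ring nitrogen and a carbonyl group. C7 is a methylene bearing Br8, with the vinyl group right next to it. On the right, N2 carries four carbons and a formal positive charge, and Br8 stands alone as bromide. The N2-C7 bond forms and the C7-Br8 bond breaks.

As drawn, the step is an SN2 attack on an alkyl halide by a tertiary amine.

Is "the barrier" one number here, or several? How high does it stand, and where does it move when we change the kind of energy or the zero?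

For our common language, counting starts at the separated molecules, in gas-phase electronic energy, where nothing else is named. The geometries and energies were produced by the neural network potential OrbMol v2. For this saddle point the computation shows a 21.6 kcal/mol barrier in electronic energy above the separate molecules. The barrier rests on one starting conformer.

Now we change the kind of energy. The treatment of low modes after Grimme gives each vibration an entropy between that of a harmonic oscillator and that of a free rotor, closer to the rotor the softer the vibration, while zero-point energy and enthalpy stay harmonic. The same saddle point now carries a 36.2 kcal/mol barrier in free energy (1 atm, 298 K, low modes treated after Grimme) above the separate molecules. As a shift, free energy instead of electronic energy raises the barrier from the separated molecules by 14.6 kcal/mol.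

Now the zero. Two partners offer two places to count from: the molecules apart, or the minimum that they form as a pair. Which number does that pair bring? Back in electronic energy, the calculation finds a 27.3 kcal/mol barrier in electronic energy above the partners' complex. The electronic barrier is 5.7 kcal/mol higher from the complex of the two partners than from the separate molecules. In free energy, the same pair brings a 28.9 kcal/mol barrier in free energy above the two partners' complex. The potential imitates ωB97M-V with def2-TZVPD.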